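Hydrogen member: `C[SiH:1](C)[CH2:8][C:3](c1ccccc1)=[O:4]>>C[SiH:1](C)[O:4][C:3](c1ccccc1)=[CH2:8]`. Chloro member: `C[SiH:1](C)[CH2:8][C:3](c1ccc(Cl)cc1)=[O:4]>>C[SiH:1](C)[O:4][C:3](c1ccc(Cl)cc1)=[CH2:8]`. Read from left to right, both reactions drawn here are of one class: each is a 1,3-shift of a silyl group from carbon to oxygen.

Same in both: a ketone whose carbonyl carbon C3 carries an aryl ring on one side and a methylene carbon C8 on the other, with a dimethylsilyl group on C8. Silicon atom Si1 holds two methyl groups and one hydrogen, and keeps all three from start to finish. The carbonyl oxygen is O4, and in the starting ketone Si1 and O4 are linked only through C8 and C3.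

In both reactions Si1-O4 forms and Si1-C8 breaks. C8-C3 rises to a double bond and C3-O4 drops to a single bond.

The one change between the members is on the aryl ring. The hydrogen member has an unsubstituted phenyl ring; the chloro member has a chlorine atom para to the ring carbon bonded to C3. That chlorine stands on no reacting atom and on no neighbour of one: it is further off, across the ring, and no bond to it forms or breaks.

The products are silyl enol ethers: O4 links Si1 to C3, C3 keeps its aryl ring, and C8 is a terminal methylene end.

Two barriers that lie 1.0 kcal/mol or less apart count as too close to call; electronic energy and the gas phase hold for every barrier here; one set of geometries, from B3LYP-D3(BJ)/def2-SVP, serves both levels; the zero of both barriers is the reactant at its lowest located minimum.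

At M06-2X/def2-TZVP one finds a barrier of 28.7 kcal/mol for the hydrogen member and of 30.0 kcal/mol for the chloro member; the gap is 1.3 kcal/mol, and the lower barrier is the hydrogen member's.

At ωB97M-V/def2-TZVP, the hydrogen member has a barrier of 28.1 kcal/mol and the chloro member one of 29.2 kcal/mol; between the two lies a gap of 1.1 kcal/mol, the hydrogen member being the lower.

From M06-2X/def2-TZVP to ωB97M-V/def2-TZVP the hydrogen member's barrier moves by -0.6 kcal/mol and the chloro member's by -0.8 kcal/mol: the gap (the chloro member's barrier less the hydrogen member's) goes from +1.3 kcal/mol to +1.1 kcal/mol and so moves by 0.2 kcal/mol.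

For the 196 pairs counted in this class, which 185 reactions make up, a single barrier moves by a median of 0.6 kcal/mol, the gap of a pair by a median of 0.2 kcal/mol, signs left aside; eight of ten gaps keep within 0.5 kcal/mol; 126 of the pairs have a gap that is called at M06-2X/def2-TZVP: at ωB97M-V/def2-TZVP the order is kept in 118 of these, turned round in none and too close to call in 8; this pair is among those counted.

With a further pair of the class in view, the gap at M06-2X/def2-TZVP carries over to ωB97M-V/def2-TZVP as it is, within 0.5 kcal/mol in eight cases of ten; against a gap's 0.2 kcal/mol, a barrier's own median move is 0.6 kcal/mol: twice as much or more; these numbers are on the change of level alone, not on how true either level is.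

Worked on this pair: a move of 0.2 kcal/mol, within the 0.5 kcal/mol that eight of ten keep; the pair's order holds: the hydrogen member has the lower barrier at M06-2X/def2-TZVP and at ωB97M-V/def2-TZVP.

How often such an estimate holds was counted on some computed cases of the class; for further cases it may hold less often.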